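The bonds to be made in `Fc1ccc([C:2]#[N+:8][CH2-:6])cc1.FC(F)(F)[C:7]#[CH:5]>>Fc1ccc([C:2]2=[N:8][CH2:6][C:7](C(F)(F)F)=[CH:5]2)cc1` are C2-C5 and C6-C7; no pair of atoms bonded on the left side comes apart on the right side. As drawn, from left to right, this step is a 1,3-dipolar cycloaddition of a nitrile ylide to an alkyne. One reactant, `[CH2-:6][N+:8]#[C:2]c1ccc(F)cc1`, is the nitrile ylide. Its reacting atoms form the chain C2, N8 and C6: C2 carries a para-fluorophenyl group and a triple bond to N8, N8 bears a formal positive charge, and C6 is a methylene end with a formal negative charge, joined to N8 by a single bond. The other reactant, `[CH:5]#[C:7]C(F)(F)F`, is the alkyne, with a triple bond between C5 and C7. C5 is the terminal carbon and bears one hydrogen; C7 bears a trifluoromethyl group. The product, `Fc1ccc([C:2]2=[N:8][CH2:6][C:7](C(F)(F)F)=[CH:5]2)cc1`, carries no formal charge and contains a five-membered ring. Its ring atoms are C2, N8, C6, C7 and C5. C2-C5 is a new single bond, between the carbon with the aryl group and the alkyne carbon with the hydrogen. C6-C7 is a new single bond, between the methylene carbon and the carbon with the trifluoromethyl group. C5-C7 is a double bond on the product side, where the alkyne has a triple bond. The carbon-nitrogen triple bond at C2 of the ylide appears as a double bond in the product. Reaction energies are differences between the separate, relaxed molecules of the two sides; both levels are run on one set of geometries, from B3LYP-D3(BJ)/def2-SVP; all energies are electronic energies in the gas phase. This step's reaction energy reads -99.1 kcal/mol at M06-2X/def2-TZVP and -103.3 kcal/mol at ωB97M-V/def2-TZVP; the shift is -4.2 kcal/mol. Among the 296 steps counted for this class, the same change of level shifts the reaction energy by -4.8 kcal/mol in the median, by -5.7 kcal/mol to -4.2 kcal/mol in eight of ten; this step is among those counted and lies at the upper end of that span. For a further step of this class, the reaction energy at ωB97M-V/def2-TZVP is estimated as the one at M06-2X/def2-TZVP less 4.8 kcal/mol, usually to within 0.9 kcal/mol, as far as that span reaches from the median; that margin is on the change of level alone. Worked on this step, -99.1 kcal/mol less 4.8 kcal/mol makes -103.9 kcal/mol, against -103.3 kcal/mol at ωB97M-V/def2-TZVP; the difference, 0.6 kcal/mol, is inside the margin.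

How often such an estimate holds was counted on some computed cases of the class; for further cases it may hold less often.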